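How does this step run, `COC(=O)C[C:4]1=[CH:1][O:5][C:9]1(C)C>>COC(=O)C[C:4]([CH:1]=[O:5])=[C:9](C)C`, and how high is its barrier?

Let us start with what the drawing gives you. The reactant is a four-membered ring. In that ring O5 joins C1 and C9, C9 carries two methyl groups, and C1 carries one hydrogen. C4 carries a methylene group, and that group leads on to the methyl ester.

The step drawn here, read from left to right, is a four-electron ring opening of a 2H-oxete.

Now read the two sides against each other. O5-C9 breaks, and that is the one connection lost. C4-C9 rises to a double bond, O5-C1 rises to a double bond, and C1-C4 drops to a single bond. The aldehyde group of the product comes from C1 and O5, and the two methyl groups end up on an open alkene carbon.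

For what comes next, the bond orders are of Wiberg's kind, in the IAO basis and the charges are IAO charges, at B3LYP-D3(BJ)/def2-SVP.

That leaves several open questions for you to hold on to. How stretched is the breaking bond when the system stands at the top of the path? What have the three other ring bonds done by then? Does the oxygen take up charge as it parts from C9? Where does the top lie between the two ends, how high is it, and where does the step finish?

Take the stretching, where the optimised structures have O5-C9 measuring 1.50 Å at the reactant end of the path and O5-C9 measuring 2.08 Å at the transition state. The bond order of that same link tells the same part of the story in another measure, with O5-C9 with a bond order of 0.42. O5-C9 stands at 57% of its change in bond order. Around the rest of the ring the calculation has O5-C1 with a bond order of 1.39, C4-C9 with a bond order of 1.16 and C1-C4 with a bond order of 1.49.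

What about the charge on the oxygen? The calculation has a charge of -0.39 e on O5 at the reactant end of the path and a charge of -0.47 e on O5 at the transition state. The carbon on the other side of the breaking bond has a charge of 0.26 e on C9 at the reactant end of the path and a charge of 0.27 e on C9 at the transition state.

As for the place of the top along the path, this is a central transition state, and the path runs in one stage.

Now we can turn to the energies, and unless something else is named, barriers are counted from the reactant at its lowest located minimum and given in free energy (low modes after Grimme, 1 M), in the gas phase, at ωB97M-V/def2-TZVP//B3LYP-D3(BJ)/def2-SVP. The climb comes out as a barrier of 27.1 kcal/mol above the reactant at its lowest located minimum, in free energy (low modes after Grimme, 1 M) at ωB97M-V/def2-TZVP//B3LYP-D3(BJ)/def2-SVP in the gas phase. The step then finishes with a -22.7 kcal/mol reaction energy between the reactant and the product, each at its lowest located minimum, in free energy (low modes after Grimme, 1 M) at ωB97M-V/def2-TZVP//B3LYP-D3(BJ)/def2-SVP in the gas phase.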